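In `CO[c:7]1[n:8][n:4][cH:1][n:10][n:6]1`, C7 bears a methoxy group and C1 bears a hydrogen, with N6 and N8 as the ring neighbours of C7 and N4 and N10 as those of C1. In `CC(=O)O[CH:5]=[C:11](C)C`, C5 bears an acetoxy group and a hydrogen, and its double-bond partner C11 bears two methyl groups. The step as drawn is `CO[c:7]1[n:8][n:4][cH:1][n:10][n:6]1.CC(=O)O[CH:5]=[C:11](C)C>>CO[C@:7]12[N:8]=[N:4][C@H:1]([N:10]=[N:6]1)[C@@H:5](OC(C)=O)[C:11]2(C)C`. The step drawn here, read from left to right, is a Diels-Alder reaction of an azine with an alkene or allene. Two bonds form, C7-C11 and C1-C5. In the drawn product, C7 and C1 are joined through three bridges: N8 and N4, N6 and N10, and C11 and C5. There C11-C5 drops to a single bond, and N6-N10 and N8-N4 rise to double bonds.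

From these groups the forecaster reasoned that the acetoxy oxygen on C5 would push electron density onto C11. C11 should therefore be the nucleophilic end of the alkene. The forecaster judged that the methoxy group would make C7 less electrophilic than C1. The forecaster argued that joining C11 to C7 would be an electronically mismatched pairing. A deactivated ring and a moderately activating acetate should raise the barrier above that of a well-matched pairing. The forecaster expected C11 to lead the attack all the same, and it expected C7-C11 to change before C1-C5. The transition state should be central, roughly midway along the path. The path should run in one stage, with no intermediate.

Unless something else is named, barriers are counted from the complex of the two partners and given in electronic energy, in the gas phase, at B3LYP-D3(BJ)/def2-SVP. By bond order is meant the Wiberg bond order in the IAO basis. For the atom pairs C7 and C11, C1 and C5, at 2% of the stretch of the path in which the bonds change, the electronic energy at B3LYP-D3(BJ)/def2-SVP in the gas phase is 11.1 kcal/mol above the complex of the two partners, with C7-C11 at 2.66 Å (bond order 0.05), C1-C5 at 2.54 Å (0.06). Where does the transition state lie? 52% of the stretch of the path in which the bonds change lies before the transition state. Again for C7-C11 and C1-C5, at 52% of the stretch of the path in which the bonds change, the electronic energy at B3LYP-D3(BJ)/def2-SVP in the gas phase is 25.9 kcal/mol above the complex of the two partners, with C7-C11 at 2.22 Å (bond order 0.33), C1-C5 at 1.99 Å (0.46). At 52% of that stretch the path is not yet at its end: the energy there lies 28.1 kcal/mol above the minimum at the product end of the path. Next comes a reaction energy that comes to -2.2 kcal/mol in electronic energy between the minima at the two ends of the path at B3LYP-D3(BJ)/def2-SVP in the gas phase.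

How high is the climb? The calculation gives a barrier that comes to 26.9 kcal/mol in electronic energy above the complex of the two partners at ωB97M-V/def2-TZVP//B3LYP-D3(BJ)/def2-SVP in the gas phase. Beside it stands a barrier that comes to 25.9 kcal/mol in electronic energy above the complex of the two partners at B3LYP-D3(BJ)/def2-SVP in the gas phase. The blind forecast of 22.0 kcal/mol for the barrier in electronic energy above the complex of the two partners at B3LYP-D3(BJ)/def2-SVP in the gas phase was 3.9 kcal/mol too low.

Do C7-C11 and C1-C5 change together or one after the other? C7-C11 reaches half of its change at 63% of the stretch of the path in which the bonds change, and C1-C5 reaches half of its change at 53% of that stretch. Concerning the sequence, the blind forecast that C7-C11 would change before C1-C5 along the path has the numbers leaning against it: they put C1-C5 ahead, though not by enough on every measure for a firm call. As for the place of the saddle point, the blind forecast that the transition state would be central holds: the two forming bonds have made 43% of their change in bond order at the transition state, on average: by that measure (under 40% early, over 60% late) it is central; where it lies on the way, in per cent of the stretch, is another measure. The blind forecast that the path would run in one stage holds: the path runs in one stage. With the geometries unchanged, a better level, ωB97M-V/def2-TZVP, gives this step a reaction energy of -10.2 kcal/mol.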